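Notes on how `C[c:9]1[n:8][s:1][c:3](=O)[o:4]1` falls apart. Start with the drawn structure. It is a five-membered ring holding sulfur, nitrogen, oxygen and two carbons. C9 carries the methyl group and is bonded to O4 and N8. C3 carries the exocyclic carbonyl oxygen and is bonded to S1 and O4. N8 and S1 are bonded to each other and carry no substituents.

Two ring bonds break, C9-O4 and S1-C3. That leaves two products: `C[C:9]#[N+:8][S-:1]`, made of the methyl group, C9, N8 and S1, and `O=[C:3]=[O:4]`, made of C3, O4 and the carbonyl oxygen. C3-O4 gains double-bond character, and C9-N8 is drawn as a triple bond in the product. No new bond forms.

What should happen, going by the structures alone? The forecaster pictured a retro cycloaddition through a single saddle. It expected one continuous stage. The forecaster judged the two breaking bonds to be unequal. It reasoned that S1-C3 would be a long, weak link from soft sulfur to a carbonyl carbon. It thought that carbon dioxide would be stabilised as soon as this bond loosened. The forecaster reasoned that C9-O4 would be a short bond reinforced by conjugation with the ring nitrogen. It expected S1-C3 to lengthen first and C9-O4 to follow. It thought that both fragments would be stabilised only once they were fully formed, so it expected the transition state roughly midway. On the height, the forecaster reasoned that losing the ring's stabilisation and stretching two bonds at once would cost energy. It reasoned that a strong driving force toward the products would hold that cost back.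

Now the path. Conventions for everything that comes next: the level is B3LYP-D3(BJ)/def2-SVP in the gas phase and the energies are given in electronic energy, unless something else is named; a barrier is counted from the minimum at the reactant end of the path. For the bonds, the bond orders are of Wiberg's kind, in the IAO basis. In the calculation, the two things to look at are the breaking ring bonds, C9-O4 and S1-C3. At 27% of the stretch of the path in which the bonds change the electronic energy at B3LYP-D3(BJ)/def2-SVP in the gas phase is 24.3 kcal/mol above the minimum at the reactant end of the path, with C9-O4 at 1.75 Å (bond order 0.63), S1-C3 at 2.04 Å (0.76).

Next, where is the top of the climb? The transition state comes at 50% of the stretch of the path in which the bonds change. What does that top cost? The saddle point carries a barrier of 33.5 kcal/mol in electronic energy above the minimum at the reactant end of the path at B3LYP-D3(BJ)/def2-SVP in the gas phase. Beside it stands a barrier of 40.1 kcal/mol in electronic energy above the minimum at the reactant end of the path at ωB97M-V/def2-TZVP//B3LYP-D3(BJ)/def2-SVP in the gas phase. The blind forecast of 31.0 kcal/mol for the barrier in electronic energy above the minimum at the reactant end of the path at B3LYP-D3(BJ)/def2-SVP in the gas phase came out 2.5 kcal/mol too low. On the position of the saddle, the blind forecast that the transition state would be central does not hold: judged by how far the bond changes have come, the transition state is late.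

Which of the two ring bonds gets through its change sooner? C9-O4 reaches half of its change at 33% of the stretch of the path in which the bonds change, and S1-C3 reaches half of its change at 49% of that stretch. At the transition state, S1-C3 is less advanced than C9-O4. As for the sequence, the blind forecast that S1-C3 would change before C9-O4 along the path does not hold: along the path S1-C3 lags behind C9-O4.

Past the saddle, the thing to watch is what is left of the two ring bonds close to the end of the stretch. At 96% of the stretch of the path in which the bonds change the electronic energy at B3LYP-D3(BJ)/def2-SVP in the gas phase is 19.6 kcal/mol above the minimum at the reactant end of the path, with C9-O4 at 2.50 Å (bond order 0.02), S1-C3 at 2.65 Å (0.13). The blind forecast that the path would run in one stage holds: along the path the bonds change in one stage.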